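`N#C[C:7]1=[CH:3]CC[CH:9]=[CH:5]1.[CH2:8]=[CH2:4]`

Two bonds have to be made: C3-C8 forms and C9-C4 forms. None has to be broken outright. In the six-membered ring of `N#C[C:7]1=[CH:3]CC[CH:9]=[CH:5]1` the cyano group stands on C7, and C7 is joined to C3 and to C5. C3-C7 drops to a single bond, C5-C9 drops to a single bond, and C7-C5 rises to a double bond. In `[CH2:8]=[CH2:4]` the bond C8-C4 drops to a single bond. The reacting atoms form a ring of six atoms at the transition state, and what comes out is the bicyclic nitrile `N#C[C:7]1=[CH:5][C@@H:9]2CC[C@H:3]1[CH2:8][CH2:4]2`.

How high does this saddle point stand? The question needs a convention, and here energies are given in electronic energy at ωB97M-V/def2-TZVP//B3LYP-D3(BJ)/def2-SVP in the gas phase, unless something else is named, and a barrier is counted from the separated molecules.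

With that settled, what is the height of the climb? For the two molecules brought in from apart, the calculation finds a barrier in electronic energy above the separated molecules at ωB97M-V/def2-TZVP//B3LYP-D3(BJ)/def2-SVP in the gas phase that comes to 20.6 kcal/mol.

Where else can the count begin? For two molecules that meet there is a second starting point. The same saddle point then shows a barrier in electronic energy above the complex of the two partners at ωB97M-V/def2-TZVP//B3LYP-D3(BJ)/def2-SVP in the gas phase that comes to 23.2 kcal/mol.

What do other levels give for the same geometries? Nothing is optimised anew: with the saddle point and the minima on both sides kept as optimised at B3LYP-D3(BJ)/def2-SVP, the barrier in electronic energy above the separated molecules in the gas phase comes to 14.2 kcal/mol at B3LYP-D3(BJ)/def2-SVP, 13.6 kcal/mol at B3LYP-D3(BJ)/6-31G(d), 19.5 kcal/mol at M06-2X/def2-TZVP, 21.5 kcal/mol at ωB97X-D/def2-TZVP and 20.6 kcal/mol at ωB97M-V/def2-TZVP.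

How does each of these stand against the level of the geometry itself? For the other double-zeta basis, set against B3LYP-D3(BJ)/def2-SVP, B3LYP-D3(BJ)/6-31G(d)//B3LYP-D3(BJ)/def2-SVP moves the barrier, counted from the separated molecules, by 0.6 kcal/mol, which counts as about the same, both in electronic energy in the gas phase. Next, set against B3LYP-D3(BJ)/def2-SVP, M06-2X/def2-TZVP//B3LYP-D3(BJ)/def2-SVP raises the barrier, counted from the separated molecules, by 5.3 kcal/mol, both in electronic energy in the gas phase. Then, set against B3LYP-D3(BJ)/def2-SVP, ωB97X-D/def2-TZVP//B3LYP-D3(BJ)/def2-SVP raises the barrier, counted from the separated molecules, by 7.3 kcal/mol, both in electronic energy in the gas phase.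

How far apart do the two starting points lie at the level of the geometry? In the optimised structures, counted from the complex of the two partners the barrier in electronic energy at B3LYP-D3(BJ)/def2-SVP in the gas phase is 3.5 kcal/mol higher than counted from the separated molecules. One caution: in a basis of this size each partner borrows the other's basis functions once the two are close, which lowers the complex and the transition state by a few kcal/mol against the separated molecules (basis-set superposition).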